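Note to self, one swap to keep straight. The methoxy member as drawn: `C/[N+:3]([CH2-:2])=[CH:9]/[C:7](C)=O.CO/[CH:4]=[CH:6]/C>>CO[C@@H:4]1[CH2:2][N:3](C)[C@H:9]([C:7](C)=O)[C@H:6]1C`. The dipole `[CH2-:2]/[N+:3](C)=[CH:9]\[C:7](C)=O` is common to both members: its methylene end C2 sits on N3, and the other carbon, C9, carries an acetyl group. The alkene has a methyl group on C6 in both members. The swap sits on C4, with a methoxy group in `C/C=C/OC` and a methyl group in `C/C=C/C`. The drawn product `CO[C@@H]1CN(C)[C@H](C(C)=O)[C@H]1C` is a five-membered ring with one nitrogen in it.

Two bonds form, C2-C4 and C9-C6, in the same step. That puts the changed group directly on an atom that gains a bond, and C6 next to it is the other alkene carbon that gains one. What does the swap do to the barrier? Which of the two new bonds feels it, and what happens to the charges on the alkene carbons?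

The level is ωB97M-V/def2-TZVP//B3LYP-D3(BJ)/def2-SVP in the gas phase, the energies are given in electronic energy and a barrier is counted from the separated molecules, unless something else is named. Where a member can go endo or exo, its endo transition state is the one taken; the exo paths are not compared here. Endo and exo go by the alkene's methyl group here, and not by the group that is varied. In the calculation, going from the methyl member to the methoxy member raises the barrier in electronic energy above the separated molecules at ωB97M-V/def2-TZVP//B3LYP-D3(BJ)/def2-SVP in the gas phase by 3.4 kcal/mol, from 8.1 kcal/mol to 11.5 kcal/mol. The level used for the geometries gives its own pair: the barrier in electronic energy above the separated molecules at B3LYP-D3(BJ)/def2-SVP in the gas phase for the methyl member, 3.9 kcal/mol, is lower than that for the methoxy member, 6.4 kcal/mol.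

Now the transition states, starting at the carbon with the swapped group. For the bond reaching it, C2-C4 at the transition state of the methyl member, 2.20 Å, is longer than that bond at the transition state of the methoxy member, 2.10 Å. The next bond to ask about is the one at the far end of the alkene, where C9-C6 at the transition state of the methyl member, 2.52 Å, is longer than that bond at the transition state of the methoxy member, 2.47 Å. Inside the methyl member, C2-C4 at the transition state of the methyl member, 2.20 Å, is shorter than C9-C6, 2.52 Å.

Bond orders are Wiberg bond orders in the IAO basis and charges are IAO charges, at B3LYP-D3(BJ)/def2-SVP. How far has each new bond come in the methoxy member? At the transition state of the methoxy member, C9-C6 is less advanced than C2-C4. And where do the saddle points sit on the path? Here the transition state is early in both members.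

On to the charges, beginning with the carbon that bears the swap: the charge on C4 at the transition state of the methoxy member, 0.04 e, is more positive than that at the transition state of the methyl member, -0.15 e. Its alkene neighbour comes next, and there the charge on C6 at the transition state of the methyl member, -0.13 e, is more positive than that at the transition state of the methoxy member, -0.19 e. Over on the dipole's carbons, the two members are about the same in the charge on C9 and the charge on C2, all at the transition state.

Where does the step end? As computed, the reaction energy in electronic energy between the separate, relaxed molecules of the two sides at ωB97M-V/def2-TZVP//B3LYP-D3(BJ)/def2-SVP in the gas phase for the methyl member, -56.7 kcal/mol, is lower than that for the methoxy member, -54.6 kcal/mol.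

Does the barrier go along with the C2-C4 distance at the transition state here?

In this pair the lower barrier in electronic energy above the separated molecules at ωB97M-V/def2-TZVP//B3LYP-D3(BJ)/def2-SVP in the gas phase goes with the longer C2-C4 distance at the transition state.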